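`C/[N+:3]([CH2-:2])=[CH:7]\c1ccc(F)cc1.CS[C:1]#[CH:5]>>CS[C:1]1=[CH:5][CH2:2][N:3](C)[C@@H:7]1c1ccc(F)cc1`

`C/[N+:3]([CH2-:2])=[CH:7]\[C:6](C)=O.CS[C:1]#[CH:5]>>CS[C:1]1=[CH:5][CH2:2][N:3](C)[C@@H:7]1[C:6](C)=O`

Taken from left to right as drawn, the one reaction is a 1,3-dipolar cycloaddition of an azomethine ylide to an alkyne and so is the other.

The two reactions differ at a single position, the group on C7: a 4-fluorophenyl ring in the 4-fluorophenyl member, an acetyl group in the acetyl member. On the left-hand side of each reaction stand two molecules. One is the azomethine ylide, a chain of C2, N3 and C7 in which N3 carries a methyl group and a formal positive charge, C2 is a methylene end with a formal negative charge, and C7 is joined to N3 by a double bond and bears one hydrogen beside the varied group. The other, the same in both members, is the alkyne with its triple bond C1-C5, where C1 bears a methylsulfanyl group and C5 a hydrogen. On the right-hand side stands one uncharged molecule with a five-membered ring of C1, C5, C2, N3 and C7. Two bonds are new there: C7-C1 and C2-C5. No bond is gone outright. C1-C5 is drawn as a double bond on the right-hand side, and C7-N3 drops to a single bond. The varied group stands directly on C7, an atom whose bonds change, on both sides. In the acetyl member, C6 is bonded to C7 and carries the oxygen and a methyl group. In the 4-fluorophenyl member, a ring carbon is bonded to C7, and the fluorine stands on the ring carbon opposite it.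

A reaction energy is, for both members, the difference between the separate, relaxed molecules of the two sides, left-hand side subtracted from right-hand side; a difference of 1.0 kcal/mol or less is too close to call; above that, the lower reaction energy is the more negative or less positive one; in the solvent model no structure is relaxed again: reactants and products stand as optimised in the gas phase; the four reaction energies are electronic energies, computed at B3LYP-D3(BJ)/def2-SVP. For the reaction energy in the gas phase the calculation returns -85.7 kcal/mol for the 4-fluorophenyl member and -74.1 kcal/mol for the acetyl member; the 4-fluorophenyl member's reaction energy is the lower of the two, by 11.6 kcal/mol. In a conductor-like polarizable continuum model of toluene the 4-fluorophenyl member shows a reaction energy of -83.8 kcal/mol, the acetyl member one of -71.1 kcal/mol: the 4-fluorophenyl member is lower in reaction energy by 12.7 kcal/mol. The acetyl member's reaction energy less the 4-fluorophenyl member's equals the energy of an exchange on paper, in which the acetyl member's reaction runs forwards and the 4-fluorophenyl member's backwards. The step from the gas phase to the conductor-like model of toluene changes the reaction energy of the 4-fluorophenyl member by +1.9 kcal/mol and that of the acetyl member by +3.0 kcal/mol; the difference was +11.6 kcal/mol and becomes +12.7 kcal/mol: a change of 1.1 kcal/mol. From 374 reactions of this class 545 pairs were formed and counted: a reaction energy shifts by 2.3 kcal/mol in the median, a difference by 0.4 kcal/mol (sizes only); eight in ten differences change by 0.8 kcal/mol at most; ranking is possible in the gas phase for 468 pairs: in the conductor-like model of toluene the ranking comes out the same in 462, opposite in none, too close to call in 6; this pair is part of that count. On a further pair from this class, no correction is applied: the difference in the gas phase is taken over in the conductor-like model of toluene, and eight times out of ten that misses by 0.8 kcal/mol or less; the ranking is kept in 462 of 468 ranked pairs; single reaction energies are shifted at least twice as much, 2.3 kcal/mol against 0.4 kcal/mol in the median; the counts compare one setting with the other and give no verdict on the continuum model. In this pair the difference changes by 1.1 kcal/mol, outside the rule's 0.8 kcal/mol; in the gas phase as in the conductor-like model of toluene, the lower reaction energy belongs to the 4-fluorophenyl member.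

How often such an estimate holds was counted on some computed cases of the class; for further cases it may hold less often.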